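Question: in the step `C=C/[CH:1]=[CH:8]\[CH:9]=[CH:6]/[CH2:4]F>>C=C[CH2:1]/[CH:8]=[CH:9]\[CH:6]=[CH:4]\F`, which bonds change between which named atoms, and what does each reacting atom bear in the product?

The reactant `C=C/[CH:1]=[CH:8]\[CH:9]=[CH:6]/[CH2:4]F` is an open chain of seven carbons. At one end of the reacting stretch stands C4, a fluoromethyl carbon: it bears the fluorine and two hydrogens, and one of these hydrogens is H4. Next to it stands C6, which carries the fluoromethyl group and a double bond to C9. A single bond joins C9 to C8. At the other end of the stretch stands C1, which has a double bond to C8 and bears a vinyl group. Each of C1, C8, C9 and C6 bears one hydrogen. The double bond between C1 and C8 and the double bond between C6 and C9 are both drawn cis.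

The step drawn here, read from left to right, is a [1,5]-sigmatropic hydrogen shift.

H4-C4 breaks and H4-C1 forms. H4 is therefore bonded to C4 in the reactant and to C1 in the product, and these two carbons are the ends of the five-carbon stretch C4, C6, C9, C8, C1. The carbon skeleton stays intact: no carbon-carbon bond forms or breaks. The remaining four changes are changes of bond order along the stretch. C4-C6 rises to a double bond, and C9-C8 rises to a double bond. C6-C9 drops to a single bond, and C8-C1 drops to a single bond. The fluorine stays on C4, and the vinyl group stays on C1 with its own double bond unchanged.

In the product `C=C[CH2:1]/[CH:8]=[CH:9]\[CH:6]=[CH:4]\F`, C1 is a methylene carbon bearing the former H4 and a second hydrogen, and C4 bears the fluorine and a single hydrogen, with the fluorine drawn trans to C9 across the new double bond.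

B3LYP-D3(BJ)/def2-SVP for energies, geometries and harmonic frequencies alike, an ideal gas at 298.15 K and 1 atm; in this class one molecule passes through the saddle point, and barriers count from the reactant at its lowest located minimum. Added here are the changes in zero-point energy and thermal enthalpy and the entropy term, which is minus the temperature times the change in entropy. 37.2 kcal/mol in electronic energy, 35.3 kcal/mol in free energy: a correction of -1.9 kcal/mol. In the 610 reactions counted for this class the median correction is -1.9 kcal/mol, four in five from -2.9 kcal/mol to -1.1 kcal/mol; here it lies inside that range. For a further reaction of the class: its electronic barrier less 1.9 kcal/mol, margin 1.0 kcal/mol: enough in at least four of five counted reactions. For this reaction the median correction gives 35.3 kcal/mol, the computed barrier 35.3 kcal/mol: a gap of 0.0 kcal/mol, inside the margin.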